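In `COC(=O)[N-:3][N+:2](C)=[CH2:6]` the nitrogen N3 carries the ester group and a formal negative charge. Its neighbour N2 carries a methyl group and a formal positive charge, and a double bond joins N2 to the methylene end C6. In `C/[CH:8]=[CH:9]\OC(F)(F)F` the double bond runs between C8, which bears a methyl group, and C9, which bears the trifluoromethoxy group. The methyl group and the trifluoromethoxy group are drawn cis on that bond.

Read from left to right, the whole change is `COC(=O)[N-:3][N+:2](C)=[CH2:6].C/[CH:8]=[CH:9]\OC(F)(F)F>>COC(=O)[N:3]1[N:2](C)[CH2:6][C@H:9](OC(F)(F)F)[C@@H:8]1C`. Two bonds form, C6-C9 and N3-C8. C6-N2 drops to a single bond, and C9-C8 drops to a single bond. The product holds a five-membered ring. Its atoms run N3, N2, C6, C9, C8, and the ester group, the trifluoromethoxy group and the two methyl groups stay on the atoms that carried them. The step drawn here, read from left to right, is a 1,3-dipolar cycloaddition of an azomethine imine to an alkene. The path has a single stage. The path followed here runs through the exo transition state.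

Two terms belong to all that comes. Unless something else is named, an energy here is an electronic energy at B3LYP-D3(BJ)/def2-SVP in the gas phase and a barrier is counted from the complex of the two partners. By bond order is meant the Wiberg bond order in the IAO basis, by charge the IAO charge.

The atoms to watch are the two pairs that must meet, C6 with C9 and N3 with C8. What separates each pair on the climb? Once 25% of the stretch of the path in which the bonds change lies behind, the electronic energy at B3LYP-D3(BJ)/def2-SVP in the gas phase has come to 7.2 kcal/mol above the complex of the two partners; C6-C9 measures 2.48 Å (bond order 0.15), N3-C8 measures 2.42 Å (0.13).

The barrier is the next matter. Where along the stretch does the transition state lie? 42% of the stretch of the path in which the bonds change lies before the transition state.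

How far have the two forming bonds come there, counted in bond order? The two forming bonds have made 30% of their change in bond order at the transition state, on average: by that measure (under 40% early, over 60% late) it is early; where it lies on the way, in per cent of the stretch, is another measure.

How high does that saddle point stand? Reaching it costs a 9.1 kcal/mol barrier above the complex of the two partners, in electronic energy at B3LYP-D3(BJ)/def2-SVP in the gas phase. Beside that figure stands a 12.8 kcal/mol barrier above the complex of the two partners, in electronic energy at ωB97M-V/def2-TZVP//B3LYP-D3(BJ)/def2-SVP in the gas phase.

The same four atoms, C6, C9, N3 and C8, remain the ones to read. What do they show on the other side of the saddle point? Once 49% of the stretch of the path in which the bonds change lies behind, the electronic energy at B3LYP-D3(BJ)/def2-SVP in the gas phase has come to 8.6 kcal/mol above the complex of the two partners; C6-C9 measures 2.12 Å (bond order 0.45), N3-C8 measures 2.21 Å (0.35).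

The path goes on beyond the point at 49% of that stretch: the energy there is still 49.3 kcal/mol above the minimum at the product end of the path. The calculation gives a reaction energy that comes to -40.7 kcal/mol between the minima at the two ends of the path, in electronic energy at B3LYP-D3(BJ)/def2-SVP in the gas phase.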